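`CC(C)(C)/[C:2](C)=[S+:6]/[O-:5].FC(F)(F)[C:8]#[CH:7]`

A tert-butyl group and a methyl group sit on C2 of the sulfine, and a trifluoromethyl group sits on C8 of the alkyne, whose other end, C7, carries a hydrogen: `CC(C)(C)/[C:2](C)=[S+:6]/[O-:5].FC(F)(F)[C:8]#[CH:7]>>CC(C)(C)[C@@:2]1(C)[S:6][O:5][CH:7]=[C:8]1C(F)(F)F`. The step drawn here, read from left to right, is a 1,3-dipolar cycloaddition of a sulfine (a thiocarbonyl oxide) to an alkyne.

Start with the sulfine. C2 holds no hydrogen: its three neighbours are the quaternary carbon of the tert-butyl group, the methyl carbon and S6, to which it is drawn with a double bond. S6 carries a formal plus charge and O5, bonded to S6 alone, a formal minus charge. The three atoms C2, S6 and O5 make up the chain that reacts, with C2 and O5 at its ends and S6 in the middle. The alkyne brings two atoms, C7 and C8, joined by a triple bond.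

Two bonds form, and the drawing says which end meets which: C2-C8 joins the substituted carbon of the sulfine to the alkyne carbon that bears the trifluoromethyl group, and O5-C7 joins the oxygen to the alkyne carbon that bears the hydrogen. C2-S6 drops to a single bond. C8-C7 drops to a double bond. S6-O5 is drawn as a single bond on both sides of the arrow. No bond breaks outright.

The product has a five-membered ring of C2, S6, O5, C7 and C8 and no formal charges. C2 now has four single bonds, to the tert-butyl group, the methyl group, S6 and C8, and it is drawn as a stereocentre of one configuration. C7 keeps its hydrogen and C8 its trifluoromethyl group, across the ring's one double bond.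

Barriers from the separated molecules, in electronic energy, in the gas phase, on geometries optimised at B3LYP-D3(BJ)/def2-SVP. The barrier of this step: 8.4 kcal/mol at B3LYP-D3(BJ)/def2-SVP; 19.9 kcal/mol at ωB97M-V/def2-TZVP; the move, +11.5 kcal/mol. In its class, 511 steps computed alike, the same change comes to +10.6 kcal/mol in the median and to between +9.5 kcal/mol and +11.7 kcal/mol in eight of ten: this step lies inside that span. A next step of this class computed alike: its barrier at B3LYP-D3(BJ)/def2-SVP plus the class's median, give or take 1.1 kcal/mol, is what to expect at ωB97M-V/def2-TZVP: it held in eight of ten or more of these steps. Tried on this step: 19.0 kcal/mol expected, 19.9 kcal/mol found at ωB97M-V/def2-TZVP: off by 0.9 kcal/mol, inside the allowance.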